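A: The forecaster could see the structures, the bonds that change and what was asked; it could see no number of the calculation. The reaction as drawn is `c1(ccc(Cl)cc1)C[N:6](CCC[CH2:7][Br:5])C[C@@H](CC)[C@@H]1C[C@H]1c1c[nH]cn1>>CC[C@H](C[N+:6]1(CCC[CH2:7]1)Cc1ccc(Cl)cc1)[C@H]1[C@@H](C1)c1c[nH]cn1.[Br-:5]`.

B: What does the drawing offer?

A: The drawing shows a displacement of bromide by an amine of the same chain, which closes a ring.

B: Read me the atoms.

A: N6 carries a benzyl group with a chlorine on its ring, a branched chain that leads to a cyclopropane and an imidazole, and a chain to C7. Three methylene carbons stand between N6 and C7, and C7 bears Br5. N6-C7 forms and C7-Br5 breaks. The product has a five-membered ring with a formal positive charge on its nitrogen, and bromide stands apart as an anion.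

B: What did the forecaster make of the energy?

A: The forecaster reasoned that charges separating with nothing around them would push the barrier up. It thought the chain holding the nitrogen close to the carbon would pull the barrier down. It reasoned that a basic tertiary nitrogen would help as well. It assumed the tether would spoil a perfectly linear attack. The forecaster concluded with one figure for the barrier.

B: And the two changing bonds?

A: The forecaster reasoned that charge separation needs real ionization, so the carbon-bromine bond should stretch a good deal. It thought the tether would hold the nitrogen close, so the forming bond should be only moderately longer than in the product.

B: Which numbers do we set against that?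

A: OrbMol v2 (a neural network potential) produced the energies and coordinates. To fix the terms, gas-phase electronic energy is meant, measured from the starting minimum, where nothing else is named.

B: How high is it?

A: The computation returns a barrier of 26.2 kcal/mol. The blind guess of 24.0 kcal/mol for the barrier lies 2.2 kcal/mol under the calculated value. The overall balance of the step is a reaction energy of -0.4 kcal/mol, from the first minimum to the last, where the products lie together as an ion pair. The path started from one starting conformer.

B: What does the saddle point look like in terms of bonding?

A: Bond orders are of Wiberg's kind, taken from GFN2-xTB. The two changing bonds appear there with a bond order of 0.33 for N6-C7 at the saddle point and a bond order of 0.53 for C7-Br5.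

B: Now the distances, with the forming bond.

A: The computed saddle point has an N6-C7 separation of 2.08 Å at the saddle point. The forecast of 2.05 Å for N6-C7 is 0.03 Å shorter than the calculated value. In the product, the same pair of atoms shows N6-C7 measuring 1.53 Å at the product end of the path.

B: And the bond to bromine?

A: The reactant has C7-Br5 measuring 1.96 Å at the start of the path, and the saddle point has C7-Br5 at 2.55 Å in the transition state. The forecast of 2.55 Å for C7-Br5 is exactly the calculated value. The potential imitates ωB97M-V in def2-TZVPD.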